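The nitrone `C1CC1[N+:5](=[CH2:7])[O-:8]` carries a cyclopropyl group on N5. Its other two labelled atoms are the methylene end C7 and the oxygen O8, and O8 bears the formal negative charge while N5 bears the positive one. The alkyne `C[C:2]#[C:3]c1ccccc1Cl` has different groups at its two ends: C2 carries a methyl group, and C3 carries a chlorophenyl ring with the chlorine ortho to the alkyne. The reaction as drawn is `C1CC1[N+:5](=[CH2:7])[O-:8].C[C:2]#[C:3]c1ccccc1Cl>>C[C:2]1=[C:3](c2ccccc2Cl)[O:8][N:5](C2CC2)[CH2:7]1`.

As drawn, from left to right, this step is a 1,3-dipolar cycloaddition of a nitrone to an alkyne.

Two bonds form, C7-C2 and O8-C3, which places the methyl-bearing carbon on the methylene end and the aryl-bearing carbon on the oxygen. C7-N5 drops to a single bond and C2-C3 drops from a triple to a double bond in the same step. At the saddle point the reacting atoms form a ring of five atoms. How high does that saddle point lie, and what becomes of the number at other levels? How far apart do the two sides of the reaction lie at each of them?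

The saddle point and the minima on both sides were optimised at B3LYP-D3(BJ)/def2-SVP, and every other level here is a single point on those geometries. The level is B3LYP-D3(BJ)/def2-SVP in the gas phase, the energies are given in electronic energy and a barrier is counted from the separated molecules, unless something else is named.

The dispersion term comes before the other levels. At B3LYP-D3(BJ)/def2-SVP, in electronic energy, the D3(BJ) dispersion term lowers the barrier, counted from the separated molecules, by 9.3 kcal/mol. The next case keeps the method and replaces the basis set: with B3LYP-D3(BJ)/def2-SVP as the reference, B3LYP-D3(BJ)/6-31G(d)//B3LYP-D3(BJ)/def2-SVP moves the barrier, counted from the separated molecules, by no more than 0.2 kcal/mol, in electronic energy in the gas phase: the two values count as about the same. Then method and basis set both differ: with B3LYP-D3(BJ)/def2-SVP as the reference, PBE0-D3(BJ)/def2-TZVP//B3LYP-D3(BJ)/def2-SVP gives a barrier, counted from the separated molecules, that is 3.2 kcal/mol higher, in electronic energy in the gas phase. The last case replaces both again: with B3LYP-D3(BJ)/def2-SVP as the reference, ωB97X-D/def2-TZVP//B3LYP-D3(BJ)/def2-SVP gives a barrier, counted from the separated molecules, that is 7.8 kcal/mol higher, in electronic energy in the gas phase.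

Written out as barriers, with the saddle point and the minima on both sides kept as optimised at B3LYP-D3(BJ)/def2-SVP, the barrier in electronic energy above the separated molecules in the gas phase comes to 8.2 kcal/mol at B3LYP-D3(BJ)/def2-SVP, 17.5 kcal/mol at B3LYP/def2-SVP, 8.0 kcal/mol at B3LYP-D3(BJ)/6-31G(d), 11.4 kcal/mol at PBE0-D3(BJ)/def2-TZVP and 16.0 kcal/mol at ωB97X-D/def2-TZVP.

Now the reaction energies. From the separated reactants to `CC1=C(c2ccccc2Cl)ON(C2CC2)C1`, the calculation arrives at a reaction energy of -46.2 kcal/mol in electronic energy between the separate, relaxed molecules of the two sides at B3LYP-D3(BJ)/def2-SVP in the gas phase. Next comes a reaction energy of -37.7 kcal/mol in electronic energy between the separate, relaxed molecules of the two sides at B3LYP/def2-SVP//B3LYP-D3(BJ)/def2-SVP in the gas phase, and beside it stands a reaction energy of -47.6 kcal/mol in electronic energy between the separate, relaxed molecules of the two sides at B3LYP-D3(BJ)/6-31G(d)//B3LYP-D3(BJ)/def2-SVP in the gas phase. The remaining two values are a reaction energy of -47.9 kcal/mol in electronic energy between the separate, relaxed molecules of the two sides at PBE0-D3(BJ)/def2-TZVP//B3LYP-D3(BJ)/def2-SVP in the gas phase and a reaction energy of -45.2 kcal/mol in electronic energy between the separate, relaxed molecules of the two sides at ωB97X-D/def2-TZVP//B3LYP-D3(BJ)/def2-SVP in the gas phase.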